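In `C=C1C/[C:7]1=[N:8]/[CH:1]=O>>C=C1C[CH:7]1[N:8]=[C:1]=O`, the bond to be made is C7-H1 and the bond to be broken is C1-H1. Steps of two public data sets, computed anew, with the same pattern of forming, breaking and order-changing bonds between the same elements make up its class. The reactant `C=C1C/[C:7]1=[N:8]/[CH:1]=O` is a neutral formyl imine built on a carbon ring. Its three-membered ring consists of a methylene carbon, a carbon carrying an exocyclic methylidene group, and C7; in a ring of this size each of these atoms is a direct neighbour of the other two. C7 is the imine carbon. It bears no hydrogen: its partners are its two ring neighbours and, through a double bond, N8. N8 is bonded to C7 and C1 and bears no hydrogen either. C1 is the formyl carbon, with three partners: N8, a doubly bonded oxygen and H1. H1 is thus the one hydrogen on the chain of C7, N8 and C1, and it stands at the C1 end. In this step H1 leaves C1 and arrives at C7, with N8 lying between the two carbons. C1-H1 breaks and C7-H1 forms. C7-N8 drops to a single bond, and C1-N8 rises to a double bond. At the saddle point, C7, N8, C1 and H1 form a ring of four atoms. The carbon-oxygen double bond, the three-membered ring and the methylidene group are drawn alike on both sides. The product `C=C1C[CH:7]1[N:8]=[C:1]=O` is an isomer of the reactant and an isocyanate: C7 is now a saturated ring carbon bearing the former H1 and N8, and C1 bears no hydrogen, with double bonds to N8 and to oxygen. Electronic energies in the gas phase, barriers from the minimum at the reactant end of the path; both levels on geometries from B3LYP-D3(BJ)/def2-SVP. The barrier of this step: 62.3 kcal/mol at M06-2X/def2-TZVP; 60.8 kcal/mol at ωB97M-V/def2-TZVP; the move, -1.5 kcal/mol. Over 44 steps of the class, computed alike, that change has a median of -1.3 kcal/mol; its middle eight tenths run from -2.4 kcal/mol to 0.0 kcal/mol: this step lies inside that span. In eight of ten or more of these steps the class's median, added to the barrier at M06-2X/def2-TZVP, gave the barrier at ωB97M-V/def2-TZVP to within 1.3 kcal/mol: on a next step of the class computed alike allow for that much. This step's own sum, 61.0 kcal/mol, misses its barrier at ωB97M-V/def2-TZVP by 0.2 kcal/mol: within the allowance; taken as it is, the barrier at M06-2X/def2-TZVP misses that at ωB97M-V/def2-TZVP by 1.5 kcal/mol; this step is itself among the 44 steps counted.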